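Student: When someone quotes the barrier of this step, which number is meant, given that one saddle point can carry several?

Tutor: Start with the drawing: `C[C:9](=[O:2])[C:8](C1CCC1)=[C:3]=[O:10].C[C:7](C(F)(F)F)=[O:6]>>C[C:9]1=[C:8](C2CCC2)[C:3](=[O:10])[O:6][C@:7](C)(C(F)(F)F)[O:2]1`. In the first molecule, C9 carries a methyl group and the acyl oxygen O2. C8 next to it bears the cyclobutyl ring, and C3 is the ketene carbon with O10. In the second molecule, C7 carries a methyl group, a trifluoromethyl group and O6.

The step drawn here, read from left to right, is a [4+2] cycloaddition of an alpha-oxoketene with a carbonyl compound to a 1,3-dioxin-4-one.

Two bonds form, O2-C7 and C3-O6. C9-C8 rises to a double bond, while O2-C9, C8-C3 and C7-O6 each drop to a single bond. The product holds a six-membered ring.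

The forecaster reasoned that C3 was strongly electrophilic and would take up a lone pair of O6. It thought that the trifluoromethyl group would make C7 unusually electrophilic and that O2 would attack it. The two charge flows should reinforce each other, so the barrier should be lower than for a plain aliphatic ketone. The forecaster reasoned that turning a ketene carbon into an ester carbon would be strongly stabilising. It expected extra stabilisation at C7 from giving up a carbonyl destabilised by the trifluoromethyl group.

Now the convention: the level is ωB97M-V/def2-TZVP//B3LYP-D3(BJ)/def2-SVP in the gas phase and the energies are given in electronic energy, unless something else is named; a barrier is counted from the separated molecules. The calculation places the saddle point at a barrier of 8.0 kcal/mol in electronic energy above the separated molecules at ωB97M-V/def2-TZVP//B3LYP-D3(BJ)/def2-SVP in the gas phase. The blind forecast of 12.0 kcal/mol for the barrier in electronic energy above the separated molecules at ωB97M-V/def2-TZVP//B3LYP-D3(BJ)/def2-SVP in the gas phase came out 4.0 kcal/mol too high.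

Take the kinds of energy in turn. Zero-point motion brings a barrier of 9.6 kcal/mol in electronic energy with zero-point energy above the separated molecules at ωB97M-V/def2-TZVP//B3LYP-D3(BJ)/def2-SVP in the gas phase. The next rung shows a barrier of 8.8 kcal/mol in enthalpy above the separated molecules at ωB97M-V/def2-TZVP//B3LYP-D3(BJ)/def2-SVP in the gas phase. The harmonic free energy comes to a barrier of 24.1 kcal/mol in free energy (harmonic, 1 atm) above the separated molecules at ωB97M-V/def2-TZVP//B3LYP-D3(BJ)/def2-SVP in the gas phase.

The treatment of low modes after Grimme gives each vibration an entropy between that of a harmonic oscillator and that of a free rotor, closer to the rotor the softer the vibration, while zero-point energy and enthalpy stay harmonic. With it the step shows a barrier of 24.5 kcal/mol in free energy (low modes after Grimme, 1 atm) above the separated molecules at ωB97M-V/def2-TZVP//B3LYP-D3(BJ)/def2-SVP in the gas phase.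

The standard state is the next thing to vary. The harmonic treatment then stands at a barrier of 22.2 kcal/mol in free energy (harmonic, 1 M) above the separated molecules at ωB97M-V/def2-TZVP//B3LYP-D3(BJ)/def2-SVP in the gas phase. The low-mode treatment stands at a barrier of 22.6 kcal/mol in free energy (low modes after Grimme, 1 M) above the separated molecules at ωB97M-V/def2-TZVP//B3LYP-D3(BJ)/def2-SVP in the gas phase.

Now move the starting point to the minimum at the reactant end of the path. From there the calculation finds a barrier of 15.5 kcal/mol in electronic energy above the complex of the two partners at ωB97M-V/def2-TZVP//B3LYP-D3(BJ)/def2-SVP in the gas phase. The low-mode free energy from that zero is a barrier of 17.7 kcal/mol in free energy (low modes after Grimme, 1 atm) above the complex of the two partners at ωB97M-V/def2-TZVP//B3LYP-D3(BJ)/def2-SVP in the gas phase.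

How far apart do the two zeros lie? Counted from the complex of the two partners the barrier in electronic energy at B3LYP-D3(BJ)/def2-SVP in the gas phase is 10.0 kcal/mol higher than counted from the separated molecules. The depth of the complex is no sharp number here: in a double-zeta basis close partners borrow each other's basis functions, and that lowers both the complex and the transition state by a few kcal/mol against the separated molecules.

And where does the step lead? The separate molecules give a reaction energy in electronic energy between the separate, relaxed molecules of the two sides at ωB97M-V/def2-TZVP//B3LYP-D3(BJ)/def2-SVP in the gas phase that comes to -31.1 kcal/mol. The blind forecast of -22.0 kcal/mol for the reaction energy in electronic energy between the separate, relaxed molecules of the two sides at ωB97M-V/def2-TZVP//B3LYP-D3(BJ)/def2-SVP in the gas phase came out 9.1 kcal/mol too high. The path itself has a reaction energy in electronic energy between the minima at the two ends of the path at ωB97M-V/def2-TZVP//B3LYP-D3(BJ)/def2-SVP in the gas phase that comes to -23.2 kcal/mol. Its geometry method gives a reaction energy in electronic energy between the minima at the two ends of the path at B3LYP-D3(BJ)/def2-SVP in the gas phase that comes to -21.9 kcal/mol.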